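`O=c1o[cH:1][cH:4][cH:9][c:6]1C(F)(F)F.FC(F)(F)[C:8]#[CH:3]>>O=C1O[C@H:1]2[CH:4]=[CH:9][C@:6]1(C(F)(F)F)[CH:3]=[C:8]2C(F)(F)F`

`C[c:6]1c(=O)o[cH:1][cH:4][cH:9]1.FC(F)(F)[C:8]#[CH:3]>>C[C@:6]12C(=O)O[C@H:1]([CH:4]=[CH:9]1)[C:8](C(F)(F)F)=[CH:3]2`

One class holds both reactions shown: taken from left to right as drawn, either one is a Diels-Alder reaction of a 2-pyrone with an alkyne.

The one change between the two reactions is the group on C6: the trifluoromethyl member carries a trifluoromethyl group there, the methyl member a methyl group. Two molecules stand on the left-hand side of each reaction. One is the pyrone, a six-membered ring of the ring oxygen, the carbonyl carbon, C1, C4, C9 and C6. The other is the alkyne, with a trifluoromethyl group on C8 and a hydrogen on C3. One molecule stands on the right-hand side: a six-membered carbon ring of C1, C4, C9, C6, C3 and C8, spanned by the lactone link, with its oxygen on C1 and its carbonyl carbon on C6.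

The right-hand side has two bonds that the left-hand side lacks: C6-C3 and C1-C8. No link between two atoms is gone. C3-C8, a triple bond on the left, drops to a double bond. With the pyrone drawn in alternating double bonds, C4-C1 drops to a single bond, C6-C9 drops to a single bond, and C9-C4 rises to a double bond.

The changed group sits directly on C6 on both sides. On the left, C6 is a pyrone ring carbon joined to C9 and the carbonyl carbon. On the right, C6 also carries C3, so the group stands on one end of the new bond C6-C3.

Neither kind of energy has structures of its own: structures and harmonic frequencies are those of B3LYP-D3(BJ)/def2-SVP; lower means more negative or less positive, and a lower member is named only where the two differ by more than 1.0 kcal/mol; the level B3LYP-D3(BJ)/def2-SVP and the gas phase are common to the four reaction energies; for both members the reaction energy is taken between the separate, relaxed molecules of the two sides, right-hand side less left-hand side; in the free energies the temperature is 298.15 K and each molecule is an ideal gas at 1 atm; both reactions join two molecules into one; the entropy lost with the free motion of two molecules enters only the free energy, with a plus sign.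

In electronic energy the trifluoromethyl member shows a reaction energy of -43.9 kcal/mol, the methyl member one of -42.6 kcal/mol; the two differ by 1.3 kcal/mol, with the trifluoromethyl member the lower.

For the reaction energy in free energy the calculation returns -26.6 kcal/mol for the trifluoromethyl member and -25.3 kcal/mol for the methyl member; the trifluoromethyl member's reaction energy is the lower of the two, by 1.3 kcal/mol.

The difference, the methyl member's reaction energy less the trifluoromethyl member's, is what a formal exchange would cost or give: the methyl member's reaction forwards together with the trifluoromethyl member's backwards.

On going from electronic energy to free energy the reaction energy of the trifluoromethyl member shifts by +17.3 kcal/mol, the one of the methyl member by +17.3 kcal/mol: the difference stays at +1.3 kcal/mol, the same to the tenth.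

The count for this class covers 533 pairs built from 315 reactions: a reaction energy shifts by 17.9 kcal/mol in the median, a difference by 0.6 kcal/mol (sizes only); eight in ten differences change by 1.9 kcal/mol at most; for the 414 pairs that can be ranked in electronic energy, the ranking in free energy is the same in 359, reversed in 2 and too close to call in 53; this pair is part of that count.

For one more pair from the class, the difference in electronic energy serves as the estimate in free energy, to within 1.9 kcal/mol eight times out of ten; in 359 of the 414 ranked pairs the lower member stays the same; single reaction energies are shifted at least twice as much, 17.9 kcal/mol against 0.6 kcal/mol in the median; whether the harmonic treatment is right in itself, these counts do not say.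

In this pair the difference is the same to the tenth at both settings, within the rule's 1.9 kcal/mol; the ranking is the same both times: the trifluoromethyl member lies lower in electronic energy and in free energy.

How often such an estimate holds was counted on some computed cases of the class; for further cases it may hold less often.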